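`C[N-:8][N+:1]#[C:9]C1CC1.CN(C)[C:5]#[N:4]`

Five atoms make the ring in which the bonds change: N8, N1, C9, N4 and C5. I write the step out so I can see them. The step as drawn is `C[N-:8][N+:1]#[C:9]C1CC1.CN(C)[C:5]#[N:4]>>CN(C)[c:5]1[n:8](C)[n:1][c:9](C2CC2)[n:4]1`.

I take the left partner now. `C[N-:8][N+:1]#[C:9]C1CC1` carries a methyl group on N8. N8 holds the negative charge and a single bond to N1. N1 holds the positive charge and a triple bond to C9. C9 carries the three-membered carbon ring. That partner brings three ring atoms: N8, N1 and C9.

Now the right partner. `CN(C)[C:5]#[N:4]` has a dimethylamino group on C5, and C5 has a triple bond to N4. This partner brings two ring atoms: C5 and N4.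

I match the ends. C9 must meet N4. N8 must meet C5. So two bonds form: C9-N4 and N8-C5. In `CN(C)[c:5]1[n:8](C)[n:1][c:9](C2CC2)[n:4]1` the five atoms sit in one ring, with the methyl group still on N8 and the dimethylamino group still on C5. N1 and N4 carry no substituent. As drawn, from left to right, this step is a 1,3-dipolar cycloaddition of a nitrile imine to a cyano group.

Now I need terms for the numbers. Unless something else is named, barriers are counted from the complex of the two partners and given in electronic energy, in the gas phase, at B3LYP-D3(BJ)/def2-SVP. The bond orders are of Wiberg's kind, in the IAO basis.

I take the pair C9 and N4 and the pair N8 and C5, and I read them along the path from the reactant end. In the calculation, at 3% of the stretch of the path in which the bonds change, the electronic energy at B3LYP-D3(BJ)/def2-SVP in the gas phase is 10.1 kcal/mol above the complex of the two partners, with C9-N4 at 2.32 Å (bond order 0.10), N8-C5 at 2.67 Å (0.05).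

How high is the pass between the two ends? The calculation finds a barrier of 14.2 kcal/mol at B3LYP-D3(BJ)/def2-SVP in the gas phase, in electronic energy, above the complex of the two partners. Right beside it stands a barrier of 13.6 kcal/mol at ωB97M-V/def2-TZVP//B3LYP-D3(BJ)/def2-SVP in the gas phase, in electronic energy, above the complex of the two partners.

Where does the transition state lie? In the calculation, the transition state lies at 24% of the stretch of the path in which the bonds change.

Is it early or late? Early or late is judged here by the bond orders: on average the two forming bonds have come 19% of their way at the transition state (early under 40%, late over 60%), which makes it early; the place on the way, in per cent of the stretch, is a second measure.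

Do C9-N4 and N8-C5 change together or one after the other? Along the path N8-C5 lags behind C9-N4.

I pin each bond to its place on the stretch. C9-N4 is half changed at 37% of the stretch of the path in which the bonds change, and N8-C5 is half changed at 71% of that stretch. The path runs in one stage.

I go on with C9-N4 and N8-C5. In the computed path, at 49% of the stretch of the path in which the bonds change, the electronic energy at B3LYP-D3(BJ)/def2-SVP in the gas phase is 0.2 kcal/mol below the complex of the two partners, with C9-N4 at 1.55 Å (bond order 0.94), N8-C5 at 2.28 Å (0.34). From the point at 49% of that stretch the energy has 75.5 kcal/mol yet to fall to the minimum at the product end of the path. The step has a reaction energy of -75.7 kcal/mol at B3LYP-D3(BJ)/def2-SVP in the gas phase, in electronic energy, between the minima at the two ends of the path.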